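`Br[C:6]#[N+:2][O-:8].C[C:1](C)=[S:9]>>C[C:1]1(C)[O:8][N:2]=[C:6](Br)[S:9]1`

`Cl[C:6]#[N+:2][O-:8].C[C:1](C)=[S:9]>>C[C:1]1(C)[O:8][N:2]=[C:6](Cl)[S:9]1`

The pair shown is made of two reactions of a single class: from left to right as drawn, a 1,3-dipolar cycloaddition of a nitrile oxide to a thiocarbonyl group each time.

The single change between the two structures is the halogen on C6: bromine in the bromo member, chlorine in the chloro member. In each member the left-hand side holds two molecules: the halogenated nitrile oxide, with C6 triply bonded to N2 and O8 on N2, and the thiocarbonyl compound, in which C1 carries two methyl groups and a double bond to S9. The right-hand side holds one molecule, a five-membered ring of C1, O8, N2, C6 and S9. Two bonds are new there: C6-S9 and O8-C1. C6-N2 drops to a double bond, S9-C1 drops to a single bond, and the formal charges on N2 and O8 are gone. On both sides the halogen sits directly on C6, an atom whose bonds change; on the right-hand side that atom is a ring member between N2 and S9.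

The four reaction energies are electronic energies, computed at B3LYP-D3(BJ)/def2-SVP; a reaction energy is, for both members, the difference between the separate, relaxed molecules of the two sides, left-hand side subtracted from right-hand side; the same structures, those optimised in the gas phase, are used in both media; lower means more negative or less positive, and a lower member is named only where the two differ by more than 1.0 kcal/mol.

The reaction energies in the gas phase are -46.4 kcal/mol (the bromo member) and -49.1 kcal/mol (the chloro member); the chloro member's reaction energy is the lower of the two, by 2.7 kcal/mol.

In a conductor-like polarizable continuum model of toluene, -45.4 kcal/mol is computed as the reaction energy of the bromo member, -48.0 kcal/mol as that of the chloro member: a difference of 2.6 kcal/mol, and the chloro member lies lower.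

The difference, the chloro member's reaction energy less the bromo member's, is what a formal exchange would cost or give: the chloro member's reaction forwards together with the bromo member's backwards.

The step from the gas phase to the conductor-like model of toluene changes the reaction energy of the bromo member by +1.0 kcal/mol and that of the chloro member by +1.1 kcal/mol; the difference between the two changes by 0.1 kcal/mol, from -2.7 kcal/mol to -2.6 kcal/mol.

Within the class (83 counted pairs from 59 reactions), this change of medium shifts a reaction energy by 1.0 kcal/mol and the difference within a pair by 0.1 kcal/mol, median sizes; in eight pairs out of ten the difference changes by at most 0.5 kcal/mol; for the 55 pairs that can be ranked in the gas phase, the ranking in the conductor-like model of toluene is the same in 53, reversed in none and too close to call in 2; this pair was itself counted.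

If a further pair from the class is to be judged, carry the difference in the gas phase over unchanged; eight times out of ten the difference in the conductor-like model of toluene lies within 0.5 kcal/mol of that; the ranking is kept in 53 of 55 ranked pairs; the 0.1 kcal/mol of a difference compares with 1.0 kcal/mol for a reaction energy on its own: at least double; agreement between the two settings is counted; the accuracy of the continuum model is a separate matter.

This pair's own difference changes by 0.1 kcal/mol between the two settings, within the rule's 0.5 kcal/mol; the chloro member stays the lower member, in the gas phase and in the conductor-like model of toluene.

How often such an estimate holds was counted on some computed cases of the class; for further cases it may hold less often.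

On the same geometries the more reliable ωB97M-V/def2-TZVP gives gas-phase reaction energies of -54.4 kcal/mol for the bromo member and -57.1 kcal/mol for the chloro member.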